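Three bonds have to form and two have to break in `CCC(=O)/[CH:4]=[CH:6]\C.C1CC1[C:2](=[O:3])[O:8][OH:1]>>CCC(=O)[C@H:4]1[C@@H:6](C)[O:1]1.C1CC1[C:2]([OH:3])=[O:8]`. C6-O1, C4-O1 and H1-O3 are the new ones. O1-O8 and O1-H1 are the ones lost. As drawn, from left to right, this step is an epoxidation of an alkene by a peracid (the Prilezhaev reaction).

I read the partners atom by atom. In `C/[CH:6]=[CH:4]\C(=O)CC` the carbon-carbon double bond runs between C4 and C6. C4 carries the ketone group with its ethyl chain. C6 carries a methyl group. In `[O:3]=[C:2]([O:8][OH:1])C1CC1` the chain runs H1, O1, O8, C2. C2 carries O3 as its carbonyl oxygen, and it also carries the cyclopropyl ring. O1 is the atom that moves across: it starts on O8 and H1 and ends on C4 and C6. H1 starts on O1 and ends on O3. C6-C4 drops to a single bond. C2-O3 drops to a single bond. O8-C2 rises to a double bond. The acid `[O:8]=[C:2]([OH:3])C1CC1` has O8 as its carbonyl oxygen and O3 as its hydroxyl oxygen, with the former H1 on O3. The other product, `CCC(=O)[C@@H:4]1[O:1][C@@H:6]1C`, holds O1 as a bridge between C4 and C6.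

That settles the atoms. I fix two conventions now. Unless the sentence names something else, read every energy as electronic energy at B3LYP-D3(BJ)/def2-SVP in the gas phase and every barrier as measured from the complex of the two partners. The bond orders are of Wiberg's kind, in the IAO basis and the charges are IAO charges.

Where does the transition state lie? The transition state lies at 41% of the stretch of the path in which the bonds change. How high is it? The calculation finds a barrier that comes to 21.8 kcal/mol above the complex of the two partners, in electronic energy at B3LYP-D3(BJ)/def2-SVP in the gas phase. Next to it stands a barrier that comes to 31.6 kcal/mol above the complex of the two partners, in electronic energy at ωB97M-V/def2-TZVP//B3LYP-D3(BJ)/def2-SVP in the gas phase. How far have the bond changes come at that point? Judged by how far the bond changes have come at the transition state, 29% on average (under 40% early, over 60% late), the transition state is early; the per cent of the stretch says where it lies on the way, which is another measure.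

Which bond has moved further there, O1-O8 or O1-H1? At the transition state, O1-O8 is further along than O1-H1. And what about H1 between its two oxygens? H1-O3 and O1-H1 are about equally far along at the transition state.

I move on along the path and keep my eye on O1, with C6-O1, C4-O1 and O1-O8 around it. 52% of the way along the stretch of the path in which the bonds change, the electronic energy at B3LYP-D3(BJ)/def2-SVP in the gas phase lies 20.4 kcal/mol above the complex of the two partners; C6-O1 measures 1.85 Å (bond order 0.49), C4-O1 measures 2.01 Å (0.40), H1-O3 measures 1.54 Å (0.20), O1-H1 measures 1.04 Å (0.66), O1-O8 measures 1.96 Å (0.36).

Do the bonds change together or one after the other? Along the path O1-O8 changes before O1-H1. As for C6-O1, along the path H1-O3 lags behind C6-O1. Now the transfer of H1: along the path H1-O3 and O1-H1 change together. Overall, the path runs in one stage.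

Now I look at H1 between O1 and O3, and at O1-O8 once more. 96% of the way along the stretch of the path in which the bonds change, the electronic energy at B3LYP-D3(BJ)/def2-SVP in the gas phase lies 22.5 kcal/mol below the complex of the two partners; C6-O1 measures 1.49 Å (bond order 0.88), C4-O1 measures 1.64 Å (0.83), H1-O3 measures 1.00 Å (0.70), O1-H1 measures 1.60 Å (0.16), O1-O8 measures 2.30 Å (0.03).

The path goes on beyond the point at 96% of that stretch: the energy there is still 24.0 kcal/mol above the minimum at the product end of the path. Then comes a -46.5 kcal/mol reaction energy between the minima at the two ends of the path, in electronic energy at B3LYP-D3(BJ)/def2-SVP in the gas phase.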